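Take the reaction as drawn, `[CH:5]#[N+:6][NH-:7].C[C:2](C)=[CH2:3]>>C[C:2]1(C)[NH:7][N:6]=[CH:5][CH2:3]1`, and look at what sits on the reacting atoms. As drawn, from left to right, this step is a 1,3-dipolar cycloaddition of a nitrile imine to an alkene.

What do you see on the nitrile imine, `[CH:5]#[N+:6][NH-:7]`? Its chain of three atoms carries two hydrogens and no other group: one hydrogen stands on C5, one on N7, and N6 bears none. C5 is joined to N6 by a triple bond, and N6 is joined to N7 by a single bond. The formal charges stand on the two nitrogens, plus on N6 and minus on N7.

Now the alkene, `[CH2:3]=[C:2](C)C`. Its two ends differ as drawn: C2 bears two methyl groups, and C3 is a methylene end with two hydrogens.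

Which atom meets which? Follow the labels across the arrow. The chain's carbon end, C5, bonds to the methylene end, C3. The chain's nitrogen end, N7, bonds to C2, the carbon with the two methyl groups. You therefore have two bonds that form in the same step, C5-C3 and N7-C2.

And the multiple bonds? C5-N6 drops to a double bond. C3-C2 drops to a single bond.

What do you find in the product, `C[C:2]1(C)[CH2:3][CH:5]=[N:6][NH:7]1`? The two new bonds close a ring of five atoms, and the ring carries no formal charges. C2 now bears its two methyl groups and N7, which keeps its hydrogen; C3 keeps two hydrogens, and C5 keeps one.

Counted from the separated molecules: electronic energies, gas phase, geometries from B3LYP-D3(BJ)/def2-SVP throughout. The barrier of this step: 5.9 kcal/mol at B3LYP-D3(BJ)/def2-SVP; 9.6 kcal/mol at ωB97M-V/def2-TZVP; the move, +3.7 kcal/mol. The class's own record, 173 steps computed alike: a median move of +3.7 kcal/mol, eight of ten from +3.0 kcal/mol to +5.3 kcal/mol: this step lies inside that span. Add the class's median to a barrier at B3LYP-D3(BJ)/def2-SVP: in eight of ten or more of these steps the sum lay within 1.6 kcal/mol of the barrier at ωB97M-V/def2-TZVP; on a next step of the class allow for as much. For this step the sum is 9.6 kcal/mol and the barrier at ωB97M-V/def2-TZVP 9.6 kcal/mol: 0.0 kcal/mol apart, within the allowance.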